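Problem. I am given the fragmentation `C#[C:1][CH:9](N)[CH2:7]/[C:3](C)=[N:2]\[H]>>N[CH:9]=[CH2:7].C[C:3]#[N:2].C#[CH:1]`, in which one chain molecule gives three small ones. How high is the barrier, and how do N2-H2 and C1-H2 compare in how far along they are at the transition state? Barriers are counted from the reactant as the data set optimised it on its own; unless something else is named they are given in electronic energy, in the gas phase, at B3LYP-D3/TZVP. The energies are the RGD1 data set's own, at B3LYP-D3/TZVP; the set assigned the saddle point to this reaction with a trained classifier and reports no path followed from it at a DFT level; bond orders and charges are ours, at B3LYP-D3(BJ)/def2-SVP on the data set's geometries.

I read the reactant. C9 carries the amino group, the ethynyl carbon C1 and the methylene C7. C7 is bonded to the imine carbon C3. C3 is double-bonded to N2, and N2 bears H2.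

Now the products. One holds C9 and C7 joined by a double bond, with the amino group kept on C9. One holds C3 and N2 joined by a triple bond. One is the alkyne, where C1 carries the former H2. I list the changes. C9-C1 breaks. C7-C3 breaks. N2-H2 breaks. C1-H2 forms. C9-C7 rises to a double bond.

What kind of transition state does that make? I count the reacting atoms round: C1, C9, C7, C3, N2, H2. That is a ring of six atoms, with H2 handed across from N2 to C1.

How far has each bond changed at the saddle point? A definition is needed here: by bond order is meant the Wiberg bond order in the IAO basis, by charge the IAO charge, at B3LYP-D3(BJ)/def2-SVP on the data set's geometries. I take the two carbon-carbon bonds. The calculation gives this: C9-C1 has made 80% of its change in bond order at the transition state, and C7-C3 has made 28% of its change in bond order. In distances, C9-C1 at the transition state, 2.39 Å, is longer than C7-C3, 1.73 Å.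

Next the hydrogen. Is it held by N2 or by C1? The saddle point shows a C1-H2 distance of 1.25 Å at the transition state and an N2-H2 distance of 1.39 Å. On progress: C1-H2 has made 61% of its change in bond order, and N2-H2 has made 62% of its change in bond order. That is the comparison asked for: at the transition state, N2-H2 and C1-H2 are about equally far along.

How evenly do the four bonds change, and where does the saddle point lie? The calculation gives a synchronicity of 0.83 at the transition state. Also, on average the four forming and breaking bonds stand at 58% of their change in bond order at the transition state, and the saddle point is central.

Now the height. Three bonds break and one forms, so what does the climb cost? The calculation gives a barrier in electronic energy at B3LYP-D3/TZVP in the gas phase (above the reactant as the data set optimised it on its own) that comes to 65.8 kcal/mol.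

Where do the three products stand in energy? The calculation gives a 24.8 kcal/mol reaction energy in electronic energy at B3LYP-D3/TZVP in the gas phase (between the molecules of the two sides, each as the data set optimised it on its own). For the way back it gives a reverse barrier in electronic energy at B3LYP-D3/TZVP in the gas phase (above the separate products, each as the data set optimised it on its own) that comes to 41.1 kcal/mol.

The answer: a barrier of 65.8 kcal/mol in electronic energy at B3LYP-D3/TZVP in the gas phase (above the reactant as the data set optimised it on its own); N2-H2 and C1-H2 equally far along at the transition state.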